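`C[Si](C)(C)[C:8]1=[C:1](Cl)[CH2:2][O:9][C:7](=O)[CH2:5]1>>C[Si](C)(C)[C:8]([C:1](Cl)=[CH2:2])=[CH2:5].O=[C:7]=[O:9]`

`CO[C:8]1=[C:1](Cl)[CH2:2][O:9][C:7](=O)[CH2:5]1>>CO[C:8]([C:1](Cl)=[CH2:2])=[CH2:5].O=[C:7]=[O:9]`

One class holds both reactions shown: taken from left to right as drawn, either one is a retro-hetero-Diels-Alder loss of carbon dioxide from a 3,6-dihydro-2-pyranone to a diene.

The trimethylsilyl member and the methoxy member share the same ring skeleton and give the same small molecule. On the left-hand side of each stands one molecule, a six-membered ring running C8, C1, C2, O9, C7, C5 and back to C8, with chlorine on C1 and a carbonyl oxygen on C7. On the right-hand side stand two molecules: carbon dioxide, made up of C7, O9 and the carbonyl oxygen, and an open diene, with the chain C5, C8, C1, C2. Two ring bonds are gone: C5-C7 breaks and C2-O9 breaks. No pair of atoms unbonded on the left-hand side becomes bonded on the right. C5-C8 rises to a double bond, and so do C1-C2 and O9-C7, while C8-C1 drops to a single bond. The one group changed is the one on C8: trimethylsilyl, attached through silicon, in the trimethylsilyl member, and methoxy, attached through oxygen, in the methoxy member. It sits on C8 on both sides, directly on an atom whose bonds change. On the left-hand side C8 is a ring carbon, and on the right-hand side an inner carbon of the diene. Neither bond that breaks touches C8; C5-C7 starts at its neighbour C5.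

The reaction energies compared are electronic ones, for the gas phase; structures are not part of the comparison: reactants and products are those optimised at B3LYP-D3(BJ)/def2-SVP for both levels; a reaction energy is, for both members, the difference between the separate, relaxed molecules of the two sides, left-hand side subtracted from right-hand side; lower means more negative or less positive, and a lower member is named only where the two differ by more than 1.0 kcal/mol.

Taken at B3LYP/def2-SVP, the reaction energy is 0.7 kcal/mol in the trimethylsilyl member's case and -5.8 kcal/mol in the methoxy member's: the methoxy member is lower in reaction energy by 6.5 kcal/mol.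

At B3LYP-D3(BJ)/def2-SVP the reaction energy of the trimethylsilyl member is 4.9 kcal/mol and that of the methoxy member -1.4 kcal/mol: a difference of 6.3 kcal/mol, and the methoxy member lies lower.

Run the methoxy member's reaction forwards and the trimethylsilyl member's backwards, on paper: the energy of that exchange is the methoxy member's reaction energy less the trimethylsilyl member's.

The shifts from B3LYP/def2-SVP to B3LYP-D3(BJ)/def2-SVP are +4.2 kcal/mol (the trimethylsilyl member) and +4.4 kcal/mol (the methoxy member); the difference between the two changes by 0.2 kcal/mol, from -6.5 kcal/mol to -6.3 kcal/mol.

For 387 pairs from 306 reactions of the class, this change of level shifts a reaction energy by 4.5 kcal/mol and the difference within a pair by 0.4 kcal/mol, median sizes; in eight pairs out of ten the difference changes by at most 0.9 kcal/mol; a lower member is named at B3LYP/def2-SVP in 276 pairs; at B3LYP-D3(BJ)/def2-SVP that member stays lower in 258, gives way in none, and the call is too close in 18; this pair was itself counted.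

For a pair of the class that was not counted, take the difference as it stands at B3LYP/def2-SVP and use that value at B3LYP-D3(BJ)/def2-SVP: eight pairs out of ten stay within 0.9 kcal/mol; of the 276 ranked pairs the ranking survives in 258; one reaction energy alone shifts by 4.5 kcal/mol in the median, at least double the 0.4 kcal/mol of a difference; the 0.9 kcal/mol reflects how the differences scatter, not how accurate either level is.

This pair: a change of 0.2 kcal/mol in the difference, within the 0.9 kcal/mol that covers eight pairs in ten; and the methoxy member keeps the lower reaction energy from B3LYP/def2-SVP to B3LYP-D3(BJ)/def2-SVP.

How often such an estimate holds was counted on some computed cases of the class; for further cases it may hold less often.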